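Read the bonds off this drawing, `Brc1ccc([NH2+:5][BH3-:9])cc1.C1CC1[N:8]=[CH2:6]>>Brc1ccc([NH:5][BH2:9])cc1.C1CC1[NH:8][CH3:6]`: H5-N8 and H9-C6 have to form, H5-N5 and B9-H9 have to break. So H5 travels from nitrogen to nitrogen, and H9 travels from boron to carbon. C6-N8 drops to a single bond. In `[BH3-:9][NH2+:5]c1ccc(Br)cc1` the nitrogen N5 carries a formal plus charge and the boron B9 a formal minus charge, and in `BNc1ccc(Br)cc1` both formal charges are gone. The other partner, `C=NC1CC1`, carries a three-membered carbon ring, and it ends up as `CNC1CC1`. The step drawn here, read from left to right, is a transfer of two hydrogens from an amine borane to an imine.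

What does it cost to reach the saddle point? And when you quote "the barrier", which number do you mean? Does it stay put when you change the kind of energy, or the method? Let us fix the convention now: unless something else is named, barriers are counted from the separated molecules and given in electronic energy, in the gas phase, at ωB97M-V/def2-TZVP//B3LYP-D3(BJ)/def2-SVP. On that footing the calculation arrives at a barrier that comes to 10.0 kcal/mol in electronic energy above the separated molecules at ωB97M-V/def2-TZVP//B3LYP-D3(BJ)/def2-SVP in the gas phase.

Now walk along the kinds of energy, same saddle point, same molecules. The next rung is a barrier that comes to 8.2 kcal/mol in electronic energy with zero-point energy above the separated molecules at ωB97M-V/def2-TZVP//B3LYP-D3(BJ)/def2-SVP in the gas phase. What is the enthalpy of activation? It is the difference in heat content between the saddle point and the starting molecules, at constant pressure. For this step you have a barrier that comes to 7.7 kcal/mol in enthalpy above the separated molecules at ωB97M-V/def2-TZVP//B3LYP-D3(BJ)/def2-SVP in the gas phase. The next rung up the ladder is a barrier that comes to 21.1 kcal/mol in free energy (harmonic, 1 atm) above the separated molecules at ωB97M-V/def2-TZVP//B3LYP-D3(BJ)/def2-SVP in the gas phase. Change the treatment of the low modes, and you find a barrier that comes to 21.9 kcal/mol in free energy (low modes after Grimme, 1 atm) above the separated molecules at ωB97M-V/def2-TZVP//B3LYP-D3(BJ)/def2-SVP in the gas phase. And the standard state? Switching it gives a barrier that comes to 19.3 kcal/mol in free energy (harmonic, 1 M) above the separated molecules at ωB97M-V/def2-TZVP//B3LYP-D3(BJ)/def2-SVP in the gas phase. Its partner on the same standard state is a barrier that comes to 20.0 kcal/mol in free energy (low modes after Grimme, 1 M) above the separated molecules at ωB97M-V/def2-TZVP//B3LYP-D3(BJ)/def2-SVP in the gas phase.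

Now hold the structures fixed and change the method instead. Here they all are, side by side: one set of structures, the saddle point and the minima on both sides as optimised at B3LYP-D3(BJ)/def2-SVP, gives a barrier in electronic energy above the separated molecules in the gas phase of 2.0 kcal/mol at B3LYP-D3(BJ)/def2-SVP, 6.8 kcal/mol at B3LYP-D3(BJ)/def2-TZVP, 7.4 kcal/mol at M06-2X/6-31G(d), 4.0 kcal/mol at PBE0-D3(BJ)/def2-TZVP and 10.0 kcal/mol at ωB97M-V/def2-TZVP. How does each one stand against the level of the geometry? Take them in turn. Set against B3LYP-D3(BJ)/def2-SVP, B3LYP-D3(BJ)/def2-TZVP//B3LYP-D3(BJ)/def2-SVP raises the barrier, counted from the separated molecules, by 4.8 kcal/mol; both barriers are in electronic energy in the gas phase. Next, set against B3LYP-D3(BJ)/def2-SVP, M06-2X/6-31G(d)//B3LYP-D3(BJ)/def2-SVP raises the barrier, counted from the separated molecules, by 5.4 kcal/mol; both barriers are in electronic energy in the gas phase. Finally, set against B3LYP-D3(BJ)/def2-SVP, PBE0-D3(BJ)/def2-TZVP//B3LYP-D3(BJ)/def2-SVP raises the barrier, counted from the separated molecules, by 2.0 kcal/mol; both barriers are in electronic energy in the gas phase.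

Where does the step lead?

The path has a -26.3 kcal/mol reaction energy in electronic energy between the minima at the two ends of the path at B3LYP-D3(BJ)/def2-SVP in the gas phase. It also has a -27.4 kcal/mol reaction energy in electronic energy between the minima at the two ends of the path at ωB97M-V/def2-TZVP//B3LYP-D3(BJ)/def2-SVP in the gas phase.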